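The bonds that have to be made in `c1ccc([N+:6](=[CH2:1])[O-:7])cc1.C[C:8](C(F)(F)F)=[CH2:3]>>C[C@@:8]1(C(F)(F)F)[O:7][N:6](c2ccccc2)[CH2:1][CH2:3]1` are C1-C3 and O7-C8. C1 is the methylene carbon on N6 of the nitrone, and N6 also carries the phenyl ring and O7. C3 is the methylene end of the alkene, and C8, its other end, bears a methyl group and a trifluoromethyl group. Two bonds form, and no pair of atoms comes apart in the drawing: C1-N6 drops to a single bond, and C3-C8 drops to a single bond. The new ring holds five atoms, namely O7, N6, C1, C3 and C8. In the product, N6 and O7 are both neutral. The step drawn here, read from left to right, is a 1,3-dipolar cycloaddition of a nitrone to an alkene. The transition state of this path is endo, with methyl as the reference group, and its reacting atoms form a ring of five. How high does this saddle point stand above the two separated molecules? Does that height stay one number when the kind of energy changes?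

The level is ωB97M-V/def2-TZVP//B3LYP-D3(BJ)/def2-SVP in the gas phase, the energies are given in electronic energy and a barrier is counted from the separated molecules, unless something else is named. The bare electronic energy is the starting point, and here the calculation finds a barrier that comes to 7.8 kcal/mol in electronic energy above the separated molecules at ωB97M-V/def2-TZVP//B3LYP-D3(BJ)/def2-SVP in the gas phase. Zero-point energy is the next term, and the path then shows a barrier that comes to 9.2 kcal/mol in electronic energy with zero-point energy above the separated molecules at ωB97M-V/def2-TZVP//B3LYP-D3(BJ)/def2-SVP in the gas phase. The passage to enthalpy brings a barrier that comes to 8.7 kcal/mol in enthalpy above the separated molecules at ωB97M-V/def2-TZVP//B3LYP-D3(BJ)/def2-SVP in the gas phase. The barrier, counted from the separated molecules, moves by 0.9 kcal/mol when enthalpy takes the place of electronic energy at B3LYP-D3(BJ)/def2-SVP in the gas phase: the two values count as about the same. The passage to free energy brings a barrier that comes to 22.6 kcal/mol in free energy (harmonic, 1 atm) above the separated molecules at ωB97M-V/def2-TZVP//B3LYP-D3(BJ)/def2-SVP in the gas phase. The barrier, counted from the separated molecules, rises by 14.8 kcal/mol when free energy (harmonic, 1 atm) takes the place of electronic energy at B3LYP-D3(BJ)/def2-SVP in the gas phase. The treatment of the low modes is a further choice, and it brings a barrier that comes to 23.4 kcal/mol in free energy (low modes after Grimme, 1 atm) above the separated molecules at ωB97M-V/def2-TZVP//B3LYP-D3(BJ)/def2-SVP in the gas phase. The standard state of a free energy names the reference condition of each species, and for a dissolved species that condition is a fixed molar concentration, in place of a fixed pressure. Under that reference the harmonic treatment gives a barrier that comes to 20.7 kcal/mol in free energy (harmonic, 1 M) above the separated molecules at ωB97M-V/def2-TZVP//B3LYP-D3(BJ)/def2-SVP in the gas phase. The treatment of the low modes under the same reference gives a barrier that comes to 21.5 kcal/mol in free energy (low modes after Grimme, 1 M) above the separated molecules at ωB97M-V/def2-TZVP//B3LYP-D3(BJ)/def2-SVP in the gas phase.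

What remains is where the step leads. The path ends with a reaction energy of -31.7 kcal/mol in electronic energy between the minima at the two ends of the path at B3LYP-D3(BJ)/def2-SVP in the gas phase. The step has a reaction energy of -36.3 kcal/mol in electronic energy between the minima at the two ends of the path at ωB97M-V/def2-TZVP//B3LYP-D3(BJ)/def2-SVP in the gas phase.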